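`CC(=O)N[c:1]1o[cH:2][cH:9][cH:8]1.NC(=O)[CH:7]=[CH2:4]`

When the group on C1 of a furan ring changes across five members, how high is the barrier to addition to an alkene bearing an amide group, and which of the two new carbon-carbon bonds has come further at the transition state?

What do the members share? Take the acetamido member as the model: `CC(=O)N[c:1]1o[cH:2][cH:9][cH:8]1.NC(=O)[CH:7]=[CH2:4]>>CC(=O)N[C@:1]12O[C@H:2]([CH:9]=[CH:8]1)[CH2:4][C@@H:7]2C(N)=O`. The diene `CC(=O)N[c:1]1[cH:8][cH:9][cH:2]o1` meets the alkene `[CH2:4]=[CH:7]C(N)=O`. C1 and C2 are the two ring carbons joined to the ring oxygen, C7 carries the amide group, and C4 is the methylene end of the alkene. Two bonds form, C1-C7 and C2-C4, and nothing breaks as drawn. The reacting atoms make a ring of six atoms at the transition state. Within the furan ring, C8-C9 rises to a double bond, while C1-C8 and C9-C2 each drop to a single bond. In the alkene, C7-C4 drops to a single bond.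

What differs? The alkene stays unchanged, and C2 carries hydrogen in every member. The variation lies in the group on C1, directly on a carbon that takes a new bond. Nitrogen joins that group to C1 in the acetamido member `CC(=O)N[c:1]1[cH:8][cH:9][cH:2]o1`, sulfur in the methylthio member `CS[c:1]1[cH:8][cH:9][cH:2]o1`, carbon in the ethyl member `CC[c:1]1[cH:8][cH:9][cH:2]o1`, chlorine in the chloro member `Cl[c:1]1[cH:8][cH:9][cH:2]o1`, and oxygen in the methoxy member `CO[c:1]1[cH:8][cH:9][cH:2]o1`. The methylthio and methoxy members form a pair, each with a methyl group on the atom bound to C1. The acetamido group has a carbonyl on its nitrogen, the ethyl group is a two-carbon chain, and the chloro group is a single atom.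

How high are the barriers? Energies are given in electronic energy at ωB97M-V/def2-TZVP//B3LYP-D3(BJ)/def2-SVP in the gas phase, unless something else is named, and a barrier is counted from the separated molecules. Each member's transition state is the endo one; the exo paths are not compared here. Beginning with the nitrogen and sulfur groups, the calculation has it that the barrier in electronic energy above the separated molecules at ωB97M-V/def2-TZVP//B3LYP-D3(BJ)/def2-SVP in the gas phase for the acetamido member, 17.3 kcal/mol, and that for the methylthio member, 16.5 kcal/mol, are about the same. Turning to the ethyl and chloro members, the barrier in electronic energy above the separated molecules at ωB97M-V/def2-TZVP//B3LYP-D3(BJ)/def2-SVP in the gas phase for the ethyl member, 16.5 kcal/mol, and that for the chloro member, 16.2 kcal/mol, are about the same. The methoxy member comes in with a 15.5 kcal/mol barrier in electronic energy above the separated molecules at ωB97M-V/def2-TZVP//B3LYP-D3(BJ)/def2-SVP in the gas phase for the methoxy member. The calculation finds a range of 1.8 kcal/mol between the lowest and the highest value of the barrier in electronic energy above the separated molecules at ωB97M-V/def2-TZVP//B3LYP-D3(BJ)/def2-SVP in the gas phase in the series.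

Which other quantity changes from member to member? Start with a length, at the carbon that bears the group, where the new bond is C1-C7. In the optimised structures, in rising order of the length of C1-C7 at the transition state: the chloro member, 2.27 Å; the ethyl member, 2.33 Å; the methylthio member, 2.49 Å, and the methoxy member, 2.50 Å, about the same; the acetamido member, 2.60 Å.

How far has that same bond changed? The bond orders are of Wiberg's kind, in the IAO basis, at B3LYP-D3(BJ)/def2-SVP. For the bond at C1, in rising order of the share of its change in bond order that C1-C7 has made at the transition state: the acetamido member, 20%, and the methoxy member, 24%, and the methylthio member, 24%, about the same; the ethyl member, 33%, and the chloro member, 35%, about the same. As for the position of the saddle point on the path, the transition state is central in all five members.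

And the new bond at the other carbon, the one that carries hydrogen? C2-C4 has made 62% of its change in bond order at the transition state of the acetamido member, and C2-C4 has made 61% of its change in bond order at the transition state of the methylthio member. C2-C4 has made 57% of its change in bond order at the transition state of the methoxy member, while C2-C4 has made 55% of its change in bond order at the transition state of the ethyl member. C2-C4 has made 52% of its change in bond order at the transition state of the chloro member.

Which of the two new bonds has come further, then? At the transition state of the acetamido member, C1-C7 is less advanced than C2-C4, and C2-C4 is further along than C1-C7 at the transition state of the methylthio member. In the computed structures of two further members, at the transition state of the ethyl member, C1-C7 is less advanced than C2-C4, and at the transition state of the methoxy member, C2-C4 is further along than C1-C7.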